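`CC(C)(C)[CH:8]=[CH2:4].C[C:6](=[O:3])[O:1][OH:5]>>CC(C)(C)[C@@H:8]1[CH2:4][O:5]1.C[C:6]([OH:3])=[O:1]`

`CN(C)C(=O)[CH:8]=[CH2:4].C[C:6](=[O:3])[O:1][OH:5]>>CN(C)C(=O)[C@H:8]1[CH2:4][O:5]1.C[C:6]([OH:3])=[O:1]`

Read from left to right, both reactions drawn here are of one class: each is an epoxidation of an alkene by a peracid (the Prilezhaev reaction).

One group is exchanged between the two structures: the tert-butyl member has a tert-butyl group on C8, and the dimethylcarbamoyl member has a dimethylcarbamoyl group there, bonded to C8 through its carbonyl carbon, with two methyl groups on its nitrogen. In each member that group stands directly on C8, an atom that gains a bond, and C8 is joined by its double bond to C4, a methylene end. The partner in both members is peracetic acid, in which C6 bears a methyl group, a double bond to O3 and a single bond to O1, and the chain runs on from O1 to O5 and H5. In both reactions C4-O5 and C8-O5 form, O5-O1 breaks, O5-H5 breaks and H5-O3 forms. C4-C8 drops to a single bond, C6-O3 drops to a single bond, and O1-C6 rises to a double bond. One product of each member is an epoxide, a three-membered ring of two carbons and one oxygen, with the varied group on one ring carbon. The other product, common to both members, is acetic acid.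

Every barrier below is an electronic energy at B3LYP-D3(BJ)/def2-SVP; the zero of both barriers is the separated molecules; which barrier is the lower is said only for gaps over 1.0 kcal/mol; both media are asked on one set of geometries, optimised in the gas phase.

The tert-butyl member's barrier stands at 10.8 kcal/mol and the dimethylcarbamoyl member's at 13.0 kcal/mol in the gas phase, a gap of 2.2 kcal/mol with the tert-butyl member as the lower.

In a conductor-like polarizable continuum model of toluene the barrier is 10.1 kcal/mol for the tert-butyl member and 13.0 kcal/mol for the dimethylcarbamoyl member; the gap is 2.9 kcal/mol, and the lower barrier is the tert-butyl member's.

The barriers move by -0.7 kcal/mol for the tert-butyl member and by 0.0 kcal/mol for the dimethylcarbamoyl member between the gas phase and the conductor-like model of toluene: the gap (the dimethylcarbamoyl member's barrier less the tert-butyl member's) goes from +2.2 kcal/mol to +2.9 kcal/mol and so moves by 0.7 kcal/mol.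

Among 549 counted pairs that 402 reactions of the class form, the same change of medium moves a barrier by 0.8 kcal/mol in the median and a pair's gap by 0.3 kcal/mol, sizes without sign; eight of ten gaps move by 0.7 kcal/mol or less; counted over the 388 pairs whose gap is called in the gas phase: the same order in the conductor-like model of toluene in 357, the other order in none, too close to call in 31; the count holds this pair too.

If a further pair of this class is in question, the gap in the gas phase carries over to the conductor-like model of toluene as it is, within 0.7 kcal/mol in eight cases of ten; a single barrier is another matter: its median move, 0.8 kcal/mol, is at least twice the gap's, 0.3 kcal/mol; how true the continuum model is lies outside these numbers.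

This pair's gap moves by 0.7 kcal/mol, within the 0.7 kcal/mol that eight of ten keep; the order of the two holds, with the tert-butyl member the lower in the gas phase as in the conductor-like model of toluene.

How often such an estimate holds was counted on some computed cases of the class; for further cases it may hold less often.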